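Look at what is attached to the reacting atoms in `FC(F)(F)c1cccc(/[CH:6]=[CH:1]/[CH2:4][B:5]2OCCO2)c1>>FC(F)(F)c1cccc([C@@H:6]([CH:1]=[CH2:4])[B:5]2OCCO2)c1`. On the left, C6 is an alkene carbon with one hydrogen and an aryl ring, and that ring carries a trifluoromethyl group meta to the chain. C1 is the other alkene carbon, with one hydrogen and its two carbon neighbours, C6 and C4. C4 is a methylene carbon, and it holds the boron, B5. The boron is part of a five-membered ring made of boron, two oxygens and two carbons, a glycol ester.

On the right the same atoms appear in a new arrangement. The two structures are isomers: nothing is added and nothing leaves. The boron now stands on C6, the benzylic carbon, and C4 has become the end of a vinyl group. So C6 carries four different groups, namely the aryl ring, boron, the vinyl group and hydrogen, and it is a stereocentre, drawn as one hand.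

Now count the changes as a bench chemist does when drawing arrows. B5-C6 forms and B5-C4 breaks. C4-C1 rises to a double bond, and C1-C6 drops to a single bond. The alkene stands next to the aryl ring on the left and at the chain end on the right. Boron has two oxygens and one carbon around it on both sides, and only the identity of that carbon differs. No hydrogen changes place: C6 and C1 each keep one, and C4 keeps two. The whole event is one boron going from one end of a three-carbon chain to the other. How high is the barrier for that shift?

Energies are electronic, at B3LYP-D3(BJ)/def2-SVP; the barrier is counted from the minimum at the reactant end of the path; each number in a solvent rests on single points at the gas-phase geometries and is set against the gas phase; 0.5 kcal/mol or less counts as about the same. The step has a barrier of 41.8 kcal/mol in the gas phase. The conductor-like model raises the barrier by 0.1 kcal/mol in acetonitrile and leaves it unchanged to the tenth of a kcal/mol in toluene: both count as about the same as in the gas phase. The glycol ester ring and the trifluoromethyl group stand unchanged on both sides of the arrow. SMD raises the barrier by 0.5 kcal/mol in acetonitrile and raises it by 0.6 kcal/mol in toluene: the first counts as about the same as in the gas phase. For toluene SMD leaves the barrier 0.6 kcal/mol above the conductor-like model's, the larger of the two gaps between the models. Charges are IAO charges. The labelled atoms are, as drawn, the boron B5 and the three chain carbons C4, C1 and C6; at them B5-C6 forms, B5-C4 breaks, C4-C1 rises to a double bond and C1-C6 drops to a single bond. At the transition state the labelled atoms bear about as much charge, signs aside, as at the reactant end of the path. Of every 100 steps computed alike whose labelled atoms bear about as much charge, signs aside, at the transition state, acetonitrile in the conductor-like model lowers the barrier in 46, leaves it about the same in 36 and raises it in 18: this step is one of the 36 with about the same barrier; in SMD acetonitrile leaves this step's barrier about the same.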